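How high is the barrier for this step? We go to the board and draw it. `[CoH:4]<-1(<-[CH:5](=[CH2:1]1)Cc1[nH]c(-c2ccccc2)c(n1)-c1ccccc1)(<-[C-:3]#[O+])(<-[P:2](C)(C)C)<-[C-]#[O+]>>[Co:4](<-[P:2](C)(C)C)(<-[C-:3]#[O+])([C@H:5](Cc1nc(-c2ccccc2)c(-c2ccccc2)[nH]1)[CH3:1])<-[C-]#[O+]`. The step is a hydride shift from cobalt to the end carbon of a bound alkene. In the starting complex we read a cobalt hydride with the alkene held side-on through C5 and C1, and C5 carries the diphenylimidazolylmethyl arm. At the start Co4 holds trimethylphosphine and two carbon monoxide ligands. At the start P2 stands beside H4 on Co4, and at the end it still stands beside H4. We keep the imidazole ring in view, yet it stays off the metal from start to end, riding along on C5. Now we mark the atoms that move. C1-H4 forms, and Co4-H4 and Co4-C1 pass into an agostic contact. The drawing omits it, but at the end H4 and C1 are still held by Co4, an agostic contact. In the product we read an alkyl on cobalt, with C5 held to Co4 by a single bond and C1 ending as a methyl group. The alkene starts turned across the bond from Co4 to H4 and must line up on the way. The origin of geometries and energies is a neural network potential named OrbMol v2; OrbMol v2 was fitted to ωB97M-V/def2-TZVPD, and a small network taught at that level on similar steps corrected geometries and energies alike. All three points were calculated with paired spins, as a singlet. One arrangement of the ligands was computed. No other reactive group of the molecule was examined.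

The forecaster was given the structures, the type of step, the method and a remark on the start, and no number. The forecaster judged that a saturated hydride was giving way to an unsaturated alkyl held only by a weak agostic contact from the new methyl group, and it therefore expected little driving force and a saddle point lying fairly late along the hydrogen transfer. It reasoned that the alkene had to turn about its bond to the metal, against the pull of the two carbonyls on the metal's electrons, and it counted that cost as part of the same climb. It judged that the trimethylphosphine enriched the metal in electrons, holding the alkene and the hydride more firmly than an all-carbonyl analogue would and nudging the barrier up. It also reasoned that the bulk of the phosphine pressed on C5 and its large arm, adding a little strain, while the unbound imidazole stayed a spectator. It took cobalt hydride insertions of this family to be easy, and it settled on a modest barrier. It pictured H4 in the transition state held tightly between Co4 and C1, with the bond to cobalt stretched only slightly.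

Now we set the calculation beside that forecast, energy before lengths. Counting starts at the starting minimum, in gas-phase electronic energy. We write down a climb of 8.6 kcal/mol to the saddle point. One initial conformer stands behind the barrier. For the barrier the forecast was 12.0 kcal/mol, 3.4 kcal/mol too high. Zero-point energy is missing from the electronic energies, while a hydrogen moves in this step. The end minus the start comes to -0.6 kcal/mol, and the two count as level. For the lengths we begin with H4, C1 and Co4, the atoms at the reacting corner. C1-H4 passes from 1.66 Å in the transition state to 1.17 Å after the step. For C1-H4 in the transition state the forecast stood at 1.65 Å, 0.01 Å too short. At the saddle point Co4-H4 stands at 1.49 Å; it is 1.47 Å before the step and 1.72 Å after the step. On Co4-H4 in the transition state the forecaster gave 1.53 Å, which is 0.04 Å too long. By the computed lengths, the saddle point lies earlier along the hydrogen transfer than the forecaster's guess of fairly late. Co4-C1 is 2.07 Å before the step, 2.12 Å in the transition state and 2.19 Å after the step. Then we follow the carbon frame. C5-C1 is 1.39 Å before the step, 1.40 Å in the transition structure and 1.49 Å after the step. Co4-C5 runs from 2.09 Å in the transition structure to 1.96 Å after the step. Last we check the ligands that ride along on cobalt. Co4-P2 comes to 2.21 Å in the transition structure, against 2.16 Å before the step and 2.23 Å after the step. At the saddle point Co4-C3 measures 1.76 Å; it is 1.78 Å before the step and 1.74 Å after the step. Which carbon ends on cobalt was set by the drawing and not found by the calculation.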